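All four paths start from the same pair of molecules, the diene `CO[C:2]1=[CH:4]C[CH:1]=[CH:6]1` and the aldehyde `CC(=O)OC[CH:5]=[O:3]`, and they differ in how the pair is put together. In the diene the methoxy group stands on C2, a methylene links the two ends C4 and C1, and C6 is the second inner carbon. The aldehyde brings C5, the carbonyl carbon carrying the acetoxymethyl group, and its oxygen O3. The carbon-oxygen double bond adds across C4 and C1, and it can go on two ways round.

The meta branch is `CO[C:2]1=[CH:4]C[CH:1]=[CH:6]1.CC(=O)OC[CH:5]=[O:3]>>CO[C:2]1=[CH:6][C@H:1]2C[C@@H:4]1[C@H:5](COC(C)=O)[O:3]2`: C4-C5 and C1-O3 form. The para branch is `CO[C:2]1=[CH:4]C[CH:1]=[CH:6]1.CC(=O)OC[CH:5]=[O:3]>>CO[C:2]1=[CH:6][C@H:1]2C[C@@H:4]1[O:3][C@@H:5]2COC(C)=O`: C1-C5 and C4-O3 form. Each branch then splits by name, with the same new bonds on both sides of the split. Exo meta leads to `COC1=C[C@H]2C[C@@H]1[C@H](COC(C)=O)O2` and endo meta to `COC1=C[C@@H]2C[C@H]1[C@H](COC(C)=O)O2`. Exo para leads to `COC1=C[C@H]2C[C@@H]1O[C@@H]2COC(C)=O` and endo para to `COC1=C[C@@H]2C[C@H]1O[C@@H]2COC(C)=O`. Within a branch the two products have the same connections and differ in their drawn stereocentres.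

Anyone planning around this pair wants plain answers. How far have the two new bonds come at each transition state? How high is each barrier over the shared start? Does the gap lie between the branches or between the names? How is charge spread over the reacting atoms? A word on terms for what comes: charges are IAO charges and bond orders are Wiberg bond orders in the IAO basis, at B3LYP-D3(BJ)/def2-SVP.

Take exo meta. The reacting atoms form a ring of six atoms. As C4-C5 and C1-O3 form, C2-C6 rises to a double bond, and C4-C2, C6-C1 and C5-O3 drop to single bonds. Its transition state has C4-C5 at 1.86 Å and C1-O3 at 2.24 Å at the transition state of the exo meta path. Endo meta makes the same ring with the same bond changes. The optimised structure there has C4-C5 at 1.91 Å and C1-O3 at 2.17 Å at the transition state of the endo meta path.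

On the para branch the diene ends swap partners. In exo para, as C1-C5 and C4-O3 form, C6-C2 rises to a double bond, and C1-C6, C2-C4 and C5-O3 drop to single bonds. The reacting atoms again form a ring of six atoms. Its saddle point shows C1-C5 at 1.93 Å and C4-O3 at 2.14 Å at the transition state of the exo para path. Endo para makes the same bond changes, and the computed structure has C1-C5 at 1.92 Å and C4-O3 at 2.13 Å at the transition state of the endo para path.

Now for how high these four saddle points stand. Unless something else is named, an energy here is an electronic energy at ωB97M-V/def2-TZVP on geometries from B3LYP-D3(BJ)/def2-SVP in the gas phase and a barrier is counted from the separated molecules. In the calculation, in rising order of the barrier in electronic energy above the separated molecules at ωB97M-V/def2-TZVP//B3LYP-D3(BJ)/def2-SVP in the gas phase: the endo meta path, 15.8 kcal/mol, and the exo meta path, 15.9 kcal/mol, about the same; the endo para path, 21.1 kcal/mol; the exo para path, 22.7 kcal/mol. Set the two meta paths side by side: the barrier in electronic energy above the separated molecules at ωB97M-V/def2-TZVP//B3LYP-D3(BJ)/def2-SVP in the gas phase of the exo meta path and that of the endo meta path lie 0.1 kcal/mol apart, which counts as about the same. The endo meta path and the exo meta path lie too close to name a winner. Across the fork, the barrier in electronic energy above the separated molecules at ωB97M-V/def2-TZVP//B3LYP-D3(BJ)/def2-SVP in the gas phase of the endo para path lies 5.3 kcal/mol above that of the endo meta path. For the remaining path, the barrier in electronic energy above the separated molecules at ωB97M-V/def2-TZVP//B3LYP-D3(BJ)/def2-SVP in the gas phase of the exo para path lies 6.9 kcal/mol above that of the endo meta path. The whole spread comes to a range of 6.9 kcal/mol between the lowest and the highest value of the barrier in electronic energy above the separated molecules at ωB97M-V/def2-TZVP//B3LYP-D3(BJ)/def2-SVP in the gas phase in the series.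

What separates these saddle points? Start with the two new bonds on each branch. C4-C5 is further along than C1-O3 at the transition state of the endo meta path, and at the transition state of the exo meta path, C4-C5 is further along than C1-O3. On the para branch, at the transition state of the endo para path, C4-O3 is less advanced than C1-C5, and at the transition state of the exo para path, C4-O3 is less advanced than C1-C5. And where along the road does each saddle point stand? Here the transition state is central in all four paths.

Next, the charges on the diene ends. Exo meta has -0.19 e on C4 at the transition state of the exo meta path and -0.01 e on C1. Endo meta has -0.19 e on C4 at the transition state of the endo meta path and 0.00 e on C1. Exo para has -0.13 e on C1 at the transition state of the exo para path and -0.07 e on C4. Endo para has -0.13 e on C1 at the transition state of the endo para path and -0.06 e on C4. What of the two aldehyde atoms? Exo meta carries 0.15 e on C5 at the transition state of the exo meta path and -0.53 e on O3. Exo para carries 0.13 e on C5 at the transition state of the exo para path and -0.49 e on O3.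

Then the far end of each path, the finished bicycle. Exo meta comes to a reaction energy of -15.1 kcal/mol in electronic energy between the separate, relaxed molecules of the two sides at ωB97M-V/def2-TZVP//B3LYP-D3(BJ)/def2-SVP in the gas phase on the exo meta path. Endo meta comes to a reaction energy of -14.8 kcal/mol in electronic energy between the separate, relaxed molecules of the two sides at ωB97M-V/def2-TZVP//B3LYP-D3(BJ)/def2-SVP in the gas phase on the endo meta path. Exo para comes to a reaction energy of -13.6 kcal/mol in electronic energy between the separate, relaxed molecules of the two sides at ωB97M-V/def2-TZVP//B3LYP-D3(BJ)/def2-SVP in the gas phase on the exo para path. Endo para comes to a reaction energy of -14.6 kcal/mol in electronic energy between the separate, relaxed molecules of the two sides at ωB97M-V/def2-TZVP//B3LYP-D3(BJ)/def2-SVP in the gas phase on the endo para path.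

A second reading of the same saddle points closes the account. Exo meta has an 11.6 kcal/mol barrier in electronic energy above the separated molecules at B3LYP-D3(BJ)/def2-SVP in the gas phase on the exo meta path. Endo meta has a 10.7 kcal/mol barrier in electronic energy above the separated molecules at B3LYP-D3(BJ)/def2-SVP in the gas phase on the endo meta path. Exo para has an 18.2 kcal/mol barrier in electronic energy above the separated molecules at B3LYP-D3(BJ)/def2-SVP in the gas phase on the exo para path. Endo para has a 16.1 kcal/mol barrier in electronic energy above the separated molecules at B3LYP-D3(BJ)/def2-SVP in the gas phase on the endo para path.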